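Which bonds have to be made and broken, named by their atom labels, in `CN(C)C(=O)[CH-:1][S@+:3](C)[CH2:7][CH:4]=[CH2:9]>>CN(C)C(=O)[C@H:1]([CH2:9][CH:4]=[CH2:7])[S:3]C`?

As drawn, from left to right, this step is a [2,3]-sigmatropic rearrangement of an allylic sulfonium or ammonium ylide.

What is the starting molecule? It is one neutral molecule with two formal charges on neighbouring atoms. S3 carries the positive charge and has three carbon neighbours: a methyl group, C1 and C7. It is drawn with a defined configuration. C1 carries the negative charge and bears one hydrogen, S3 and the carbonyl carbon of a dimethylamide group.

What hangs on S3 through C7? An allyl group. C7 is a methylene carbon bonded to S3 and C4, C4 bears one hydrogen, and C9 is the methylene end of the double bond from C4. The atoms C1, S3, C7, C4 and C9 lie in one open chain, with C1 and C9 at its two ends.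

Which single bonds change? One forms and one breaks. C9-C1 is the new bond, and it joins the two ends of that chain. C7-S3 breaks.

What happens to the double bond? C9-C4 drops to a single bond. C4-C7 rises to a double bond.

What is new in the product? It carries no formal charges. C1 now bears the allyl group through C9, with C7 as the methylene end of that group, and it is drawn with a defined configuration beside its hydrogen, the dimethylamide group and S3. S3 is the neutral sulfur of a sulfide, with C1 and the methyl group as its two neighbours.

Both barriers count from the reactant at its lowest located minimum, at B3LYP-D3(BJ)/def2-SVP in the gas phase, with geometries and harmonic frequencies of that level; in this class one molecule passes through the saddle point. The energy that vibrations keep at absolute zero, the zero-point energy, differs between starting point and saddle point: that difference is added. 7.4 kcal/mol in electronic energy, 6.6 kcal/mol with zero-point energy: a correction of -0.8 kcal/mol. In the 31 reactions counted for this class the median correction is -0.8 kcal/mol, four in five from -1.2 kcal/mol to -0.5 kcal/mol. A margin of 0.4 kcal/mol around the electronic barrier less 0.8 kcal/mol took in at least four in five of these reactions: keep it for a further reaction. Here: 7.4 kcal/mol less 0.8 kcal/mol leaves 6.6 kcal/mol, against 6.6 kcal/mol computed: 0.0 kcal/mol apart, inside the margin.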